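Given the step `C1N(C(=O)[C@@]2(C[C@@H](CC2)[N:4](CCC[CH2:7][Br:8])[C@@H]2c3c([C@@H](C2)C)cc(Br)cc3)C(C)C)Cc2cc(C(F)(F)F)ccc2C1>>O=C([C@@]1(C(C)C)CC[C@@H]([N+:4]2([C@H]3C[C@H](c4cc(ccc43)Br)C)CCC[CH2:7]2)C1)N1CCc2ccc(cc2C1)C(F)(F)F.[Br-:8]`, the forecaster thought at once of charge. The drawing shows a cyclisation in which an amine drives out bromide from its own chain. In the drawn product the new ring has five members, one of them a positively charged nitrogen.

The forecaster reasoned that a neutral molecule would give a cation and a bromide anion. It argued that in the gas phase the transition state should pay heavily for that separation of charge. The forecaster judged bromide a good leaving group and C7 an unhindered primary carbon. It thought that the tether would bring the nitrogen close to C7. The five-membered ring should keep N4, C7 and the bromine from lying in a straight line, at some cost. Making N4 quaternary should also cost energy, since its two large substituents would be forced closer together. The forecaster argued that a fairly electron-rich amine and a polarisable framework with aryl rings would help to absorb the developing charge. It concluded that these effects would combine in one figure for the barrier.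

For the geometry, the forecaster reasoned that the gas phase would push the transition state toward the ion-pair side. C7-Br8 should therefore be greatly stretched. The forecaster expected N4-C7 to be fairly advanced. It reasoned that the tight ring and the groups on N4 would keep that bond from closing to its final length.

A neural network potential named OrbMol v2 provided both energies and geometries. Values are gas-phase electronic energy, counted from the minimum at the start of the path. The reactant faces a 25.6 kcal/mol barrier. The blind forecast of 26.0 kcal/mol for the barrier turned out 0.4 kcal/mol too high. Across the step as a whole, the computation returns a reaction energy of -3.5 kcal/mol between the path's two minima, the products staying together as an ion pair. The path was traced from one starting conformer.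

Turning to the structures, the reactant has C7-Br8 at 1.95 Å at the path's start. The product has N4-C7 at 1.54 Å at the end of the path. GFN2-xTB provided the Wiberg bond orders. The transition state shows a bond order of 0.34 for N4-C7 at the transition state beside a bond order of 0.53 for C7-Br8. The bond to the leaving bromide appears at the transition state with C7-Br8 of length 2.54 Å in the transition structure. The guess of 2.60 Å for C7-Br8 turned out 0.06 Å too long. For the new bond, the optimised structure of the transition state has N4-C7 of length 2.04 Å at the saddle point. The guess of 2.05 Å for N4-C7 ended up 0.01 Å too long. The potential approximates ωB97M-V/def2-TZVPD.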